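`CC(C)CC[S@@H+:8][Si-:6](C)C`

Which of the bonds Si6-H8 and S8-H8 has to be made, and which broken, in `CC(C)CC[S@@H+:8][Si-:6](C)C>>CC(C)CC[S:8][SiH:6](C)C`?

The step drawn here, read from left to right, is a shift of a hydrogen from sulfur to silicon in the Lewis adduct of a silylene with a single thiol molecule, the second half of the insertion into the S-H bond, computed in the gas phase.

Si6-H8 forms and S8-H8 breaks: H8 passes from S8 to Si6.

What stands at these atoms in the reactant? S8 bears H8, Si6 and a carbon chain, two methylene groups long, that ends in an isopropyl group; S8 carries a formal positive charge. Si6 bears S8 and two methyl groups, and it carries a formal negative charge.

What stands at them in the product? S8 is bound to Si6 and the same chain, and it is drawn uncharged. Si6 is uncharged too, with four neighbours: S8, the former H8 and the two methyl groups.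

Each barrier stands above the reactant at its lowest located minimum; nothing was optimised in a solvent model: the gas-phase geometries are kept, and the energy in such a model is computed on them as they are; the barriers told here are electronic energies, all at B3LYP-D3(BJ)/def2-SVP.

This step's barrier stands at 10.5 kcal/mol in the gas phase and at 12.4 kcal/mol in a conductor-like polarizable continuum model of toluene, a shift of +1.9 kcal/mol with the change of medium.

Looking at all 141 counted steps of this class, eight of ten shifts lie from +1.5 kcal/mol to +2.4 kcal/mol, around a median of +2.0 kcal/mol; this step, itself counted, lies within that span.

Turning to a further step of this class, the barrier in the conductor-like model of toluene is estimated as the one in the gas phase plus 2.0 kcal/mol; the margin that goes with the estimate is 0.5 kcal/mol, the farthest that the span runs from its median; the margin is on the shift alone, not on how true the continuum model is.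

With this step's own numbers the rule reads 10.5 kcal/mol plus 2.0 kcal/mol, or 12.5 kcal/mol; the calculation in the conductor-like model of toluene gives 12.4 kcal/mol, a distance of 0.1 kcal/mol, inside the margin; with nothing added the gap would be 1.9 kcal/mol.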